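In `Cc1cc(C#N)c[n:6][c:1]1[N:7]=[N+:3]=[N-:4]>>Cc1cc(C#N)c[n:6]2[c:1]1[n:7][n:3][n:4]2` one bond has to be made, N6-N4, and none is drawn as breaking. The azide group stands on C1, and N6 is the ring nitrogen bonded to C1. The chain runs from N7 through N3 to N4, and its end atom N4 is the one that meets N6. The product carries a five-membered ring fused to the six-membered ring of the reactant. C1-N7, drawn single on the left, gains double-bond character in that new ring. The methyl and cyano groups are drawn alike on both sides.

As drawn, from left to right, this step is an azide-tetrazole ring closure.

The saddle point and the minima on both sides were optimised at B3LYP-D3(BJ)/def2-SVP, and every other level named here is a single point on those geometries. How high is the barrier to forming N6-N4 at each level, what does the reaction energy come to, and how far do the numbers differ from those of the geometry's own level?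

Energies are given in electronic energy at B3LYP-D3(BJ)/def2-SVP in the gas phase and a barrier is counted from the reactant at its lowest located minimum, unless something else is named. For the closure onto N6, the calculation gives a 20.8 kcal/mol barrier in electronic energy above the reactant at its lowest located minimum at B3LYP-D3(BJ)/def2-SVP in the gas phase. The same structures carry a reaction energy that comes to 3.2 kcal/mol in electronic energy between the reactant and the product, each at its lowest located minimum at B3LYP-D3(BJ)/def2-SVP in the gas phase.

The four other levels come in the order of their names: first the two that keep the basis set of the geometry's own level, one functional after the other, then the two with a different basis set. The opening single point changes only the functional and yields a 21.1 kcal/mol barrier in electronic energy above the reactant at its lowest located minimum at PBE0-D3(BJ)/def2-SVP//B3LYP-D3(BJ)/def2-SVP in the gas phase. It comes with a reaction energy that comes to -1.0 kcal/mol in electronic energy between the reactant and the product, each at its lowest located minimum at PBE0-D3(BJ)/def2-SVP//B3LYP-D3(BJ)/def2-SVP in the gas phase. Going from B3LYP-D3(BJ)/def2-SVP to PBE0-D3(BJ)/def2-SVP//B3LYP-D3(BJ)/def2-SVP, in electronic energy in the gas phase, moves the barrier, counted from the reactant at its lowest located minimum, by 0.3 kcal/mol: the two values count as about the same.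

The next functional on that basis set brings a 22.2 kcal/mol barrier in electronic energy above the reactant at its lowest located minimum at ωB97X-D/def2-SVP//B3LYP-D3(BJ)/def2-SVP in the gas phase. Beside it stands a reaction energy that comes to -1.0 kcal/mol in electronic energy between the reactant and the product, each at its lowest located minimum at ωB97X-D/def2-SVP//B3LYP-D3(BJ)/def2-SVP in the gas phase. Going from B3LYP-D3(BJ)/def2-SVP to ωB97X-D/def2-SVP//B3LYP-D3(BJ)/def2-SVP, in electronic energy in the gas phase, raises the barrier, counted from the reactant at its lowest located minimum, by 1.4 kcal/mol.

Keeping that functional and changing the basis set leads to a 21.2 kcal/mol barrier in electronic energy above the reactant at its lowest located minimum at ωB97X-D/6-311+G(d,p)//B3LYP-D3(BJ)/def2-SVP in the gas phase. The closed ring then lies at a reaction energy that comes to -1.5 kcal/mol in electronic energy between the reactant and the product, each at its lowest located minimum at ωB97X-D/6-311+G(d,p)//B3LYP-D3(BJ)/def2-SVP in the gas phase. Going from B3LYP-D3(BJ)/def2-SVP to ωB97X-D/6-311+G(d,p)//B3LYP-D3(BJ)/def2-SVP, in electronic energy in the gas phase, moves the barrier, counted from the reactant at its lowest located minimum, by 0.4 kcal/mol: the two values count as about the same.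

The remaining level keeps this second basis set and changes the functional, with a 22.8 kcal/mol barrier in electronic energy above the reactant at its lowest located minimum at M06-2X/6-311+G(d,p)//B3LYP-D3(BJ)/def2-SVP in the gas phase. Its counterpart for the whole step is a reaction energy that comes to -0.5 kcal/mol in electronic energy between the reactant and the product, each at its lowest located minimum at M06-2X/6-311+G(d,p)//B3LYP-D3(BJ)/def2-SVP in the gas phase. Going from B3LYP-D3(BJ)/def2-SVP to M06-2X/6-311+G(d,p)//B3LYP-D3(BJ)/def2-SVP, in electronic energy in the gas phase, raises the barrier, counted from the reactant at its lowest located minimum, by 2.0 kcal/mol.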